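Next to the reacting atoms of the reactant `CS[C:7](=[S:1])[O:9][CH2:4][CH2:2]c1ccoc1` stand two groups: the thiocarbonyl carbon C7 bears a methylthio group, and the methylene carbon C2 bears a furan ring. The reaction as drawn is `CS[C:7](=[S:1])[O:9][CH2:4][CH2:2]c1ccoc1>>CS[C:7]([SH:1])=[O:9].c1cc([CH:2]=[CH2:4])co1`. The step drawn here, read from left to right, is a Chugaev elimination. The reactant is a dithiocarbonate ester. C7 carries three heteroatoms: the thione sulfur S1 by a double bond, the sulfur of the methylthio group by a single bond, and the ester oxygen O9 by a single bond. O9 links C7 to a two-carbon chain, and the chain carbon C4 is a methylene group bonded to O9 and C2. C2 is the second methylene group of the chain. It carries the hydrogen H2 and the furan, a five-membered ring with one oxygen, joined through a ring carbon that has no bond to the ring oxygen. In this step the S1-H2 bond forms and the C2-H2 bond breaks. The C4-O9 bond also breaks. At the saddle point the reacting atoms S1, C7, O9, C4, C2 and H2 form a ring of six atoms. The C2-C4 bond rises to a double bond, and this gives the vinyl group on the furan ring of `C=Cc1ccoc1`. The O9-C7 bond rises to a double bond and the C7-S1 bond drops to a single bond: `CS[C:7](=[O:9])[SH:1]` has a carbonyl group at C7 and a thiol group at S1, with the methylthio group still on C7. Both barriers are electronic energies in the gas phase, counted from the reactant at its lowest located minimum, on geometries from B3LYP-D3(BJ)/def2-SVP. From B3LYP/def2-SVP to B3LYP-D3(BJ)/def2-SVP this step's barrier goes from 39.2 kcal/mol to 38.9 kcal/mol: by -0.3 kcal/mol. The class's own record, 105 steps computed alike: a median move of -0.4 kcal/mol, eight of ten from -1.7 kcal/mol to +0.7 kcal/mol: this step lies inside that span. Between B3LYP/def2-SVP and B3LYP-D3(BJ)/def2-SVP the class's median move is small, -0.4 kcal/mol: on a next step of this class computed alike it is the allowance that counts: 1.3 kcal/mol around the barrier at B3LYP/def2-SVP with the median added, as in eight of ten or more of these steps. This step's own sum, 38.8 kcal/mol, misses its barrier at B3LYP-D3(BJ)/def2-SVP by 0.1 kcal/mol: within the allowance; taken as it is, the barrier at B3LYP/def2-SVP misses that at B3LYP-D3(BJ)/def2-SVP by 0.3 kcal/mol; this step is itself among the 105 steps counted.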